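`O=[S@@:4]1[CH2:7][C:5](c2cccc(C(F)(F)F)c2)=[CH:2][CH2:9][O:8]1`

The bonds that must break are C7-S4 and C9-O8, and the whole step is drawn as `O=[S@@:4]1[CH2:7][C:5](c2cccc(C(F)(F)F)c2)=[CH:2][CH2:9][O:8]1>>O=[S:4]=[O:8].FC(F)(F)c1cccc([C:5](=[CH2:7])[CH:2]=[CH2:9])c1`. What else changes in the drawing? C5-C2 drops to a single bond, C7-C5 rises to a double bond, C2-C9 rises to a double bond, and O8-S4 rises to a double bond. Now read the reactant with me. S4, C7, C5, C2, C9 and O8 make up a ring of six atoms, S4 carries its own doubly bonded oxygen, and C5 bears an aryl ring with a trifluoromethyl group. You end up with sulfur dioxide, `O=S=O`, and the diene `C=CC(=C)c1cccc(C(F)(F)F)c1`. The step drawn here, read from left to right, is a retro-hetero-Diels-Alder loss of sulfur dioxide from a sultine to a diene.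

Where was the saddle point found? Its geometry and those of the minima on both sides were optimised at B3LYP-D3(BJ)/def2-SVP in the gas phase, and each further level you meet today is a single point on those geometries. At the saddle point the reacting atoms form a ring of six atoms, and the shape is exo. Two questions stand open. How high is the barrier at each level? And what is the reaction energy at each?

Begin with the level of the geometry. Unless something else is named, an energy here is an electronic energy at B3LYP-D3(BJ)/def2-SVP in the gas phase, and a barrier is counted from the reactant at its lowest located minimum. On that footing the calculation gives a barrier in electronic energy above the reactant at its lowest located minimum at B3LYP-D3(BJ)/def2-SVP in the gas phase that comes to 21.0 kcal/mol. Beside that barrier stands a 16.1 kcal/mol reaction energy in electronic energy between the separate, relaxed molecules of the two sides at B3LYP-D3(BJ)/def2-SVP in the gas phase.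

Now exchange the basis set alone: what do you find at B3LYP-D3(BJ)/6-31G(d)? This single point brings a barrier in electronic energy above the reactant at its lowest located minimum at B3LYP-D3(BJ)/6-31G(d)//B3LYP-D3(BJ)/def2-SVP in the gas phase that comes to 19.7 kcal/mol. Its companion is a 14.7 kcal/mol reaction energy in electronic energy between the separate, relaxed molecules of the two sides at B3LYP-D3(BJ)/6-31G(d)//B3LYP-D3(BJ)/def2-SVP in the gas phase. Set against B3LYP-D3(BJ)/def2-SVP, B3LYP-D3(BJ)/6-31G(d)//B3LYP-D3(BJ)/def2-SVP lowers the barrier, counted from the reactant at its lowest located minimum, by 1.3 kcal/mol, both in electronic energy in the gas phase.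

What stands at M06-2X/6-311+G(d,p)? You find a barrier in electronic energy above the reactant at its lowest located minimum at M06-2X/6-311+G(d,p)//B3LYP-D3(BJ)/def2-SVP in the gas phase that comes to 28.8 kcal/mol. The two sides of the step are then separated by an 18.7 kcal/mol reaction energy in electronic energy between the separate, relaxed molecules of the two sides at M06-2X/6-311+G(d,p)//B3LYP-D3(BJ)/def2-SVP in the gas phase. Set against B3LYP-D3(BJ)/def2-SVP, M06-2X/6-311+G(d,p)//B3LYP-D3(BJ)/def2-SVP raises the barrier, counted from the reactant at its lowest located minimum, by 7.7 kcal/mol, both in electronic energy in the gas phase.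

And M06-2X/def2-TZVP? The computed values are a barrier in electronic energy above the reactant at its lowest located minimum at M06-2X/def2-TZVP//B3LYP-D3(BJ)/def2-SVP in the gas phase that comes to 26.5 kcal/mol and, for the two sides, a 12.1 kcal/mol reaction energy in electronic energy between the separate, relaxed molecules of the two sides at M06-2X/def2-TZVP//B3LYP-D3(BJ)/def2-SVP in the gas phase. Set against B3LYP-D3(BJ)/def2-SVP, M06-2X/def2-TZVP//B3LYP-D3(BJ)/def2-SVP raises the barrier, counted from the reactant at its lowest located minimum, by 5.5 kcal/mol, both in electronic energy in the gas phase.

One name remains, again with two basis sets. What does ωB97X-D/6-311+G(d,p) give you? In the calculation you meet a barrier in electronic energy above the reactant at its lowest located minimum at ωB97X-D/6-311+G(d,p)//B3LYP-D3(BJ)/def2-SVP in the gas phase that comes to 26.7 kcal/mol. Next to it stands a 13.5 kcal/mol reaction energy in electronic energy between the separate, relaxed molecules of the two sides at ωB97X-D/6-311+G(d,p)//B3LYP-D3(BJ)/def2-SVP in the gas phase. Set against B3LYP-D3(BJ)/def2-SVP, ωB97X-D/6-311+G(d,p)//B3LYP-D3(BJ)/def2-SVP raises the barrier, counted from the reactant at its lowest located minimum, by 5.7 kcal/mol, both in electronic energy in the gas phase.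

And what, finally, does ωB97X-D/def2-TZVP bring? Here you have a barrier in electronic energy above the reactant at its lowest located minimum at ωB97X-D/def2-TZVP//B3LYP-D3(BJ)/def2-SVP in the gas phase that comes to 24.9 kcal/mol. With that barrier comes a 7.7 kcal/mol reaction energy in electronic energy between the separate, relaxed molecules of the two sides at ωB97X-D/def2-TZVP//B3LYP-D3(BJ)/def2-SVP in the gas phase. Set against B3LYP-D3(BJ)/def2-SVP, ωB97X-D/def2-TZVP//B3LYP-D3(BJ)/def2-SVP raises the barrier, counted from the reactant at its lowest located minimum, by 3.8 kcal/mol, both in electronic energy in the gas phase.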